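`CO[C:8]1=[CH:3][CH:2]=[CH:9][C@@H:5]1[SiH3:6]>>CO[C:8]1([SiH3:6])[CH:3]=[CH:2][CH:9]=[CH:5]1`

`C1COC([C:8]2=[CH:3][CH:2]=[CH:9][C@H:5]2[SiH3:6])O1>>C1COC([C:8]2([SiH3:6])[CH:5]=[CH:9][CH:2]=[CH:3]2)O1`

The pair shown is made of two reactions of a single class: from left to right as drawn, a [1,5]-sigmatropic shift of a silyl group around a cyclopentadiene ring each time.

The single change between the two structures is the group on C8: the methoxy member carries a methoxy group there, joined through its oxygen, and the 1,3-dioxolan-2-yl member carries a 1,3-dioxolan-2-yl group, joined through the ring carbon between the two ring oxygens. On the left-hand side of each reaction stands a cyclopentadiene whose silyl group is bonded through Si6 to C5, a ring carbon that also bears a hydrogen; C8 is a doubly bonded ring carbon next to C5. On the right-hand side stands the isomeric cyclopentadiene in which C8 bears the silyl group and C5 bears a hydrogen alone. The same bonds change in both reactions. Si6-C8 forms and Si6-C5 breaks. C5-C9 rises to a double bond, C3-C2 rises to a double bond, C8-C3 drops to a single bond, and C2-C9 drops to a single bond. The changed group stands on an atom whose bonds change: on the left-hand side it is on C8, next to the silyl-bearing C5; on the right-hand side it shares C8 with the silyl group.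

Neither the level nor the medium changes: each number is a reaction energy at B3LYP-D3(BJ)/def2-SVP in the gas phase; one definition serves both members: right-hand side less left-hand side, taken between the reactant and the product, each at its lowest located minimum; which member has the lower, that is the more negative, reaction energy is said only for differences above 1.0 kcal/mol; neither kind of energy has structures of its own: structures and harmonic frequencies are those of B3LYP-D3(BJ)/def2-SVP; each free energy is that of ideal gases at 1 atm and 298.15 K.

The methoxy member has a reaction energy of 14.8 kcal/mol in electronic energy, the 1,3-dioxolan-2-yl member one of 2.7 kcal/mol; the difference comes to 12.1 kcal/mol, and the lower value belongs to the 1,3-dioxolan-2-yl member.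

In free energy the methoxy member shows a reaction energy of 14.6 kcal/mol, the 1,3-dioxolan-2-yl member one of 2.7 kcal/mol; the two differ by 11.9 kcal/mol, with the 1,3-dioxolan-2-yl member the lower.

Subtracting the methoxy member's reaction energy from the 1,3-dioxolan-2-yl member's gives the energy of a formal exchange: the 1,3-dioxolan-2-yl member's reaction forwards, the methoxy member's backwards.

On going from electronic energy to free energy the reaction energy of the methoxy member shifts by -0.2 kcal/mol, the one of the 1,3-dioxolan-2-yl member by 0.0 kcal/mol; the difference between the two changes by 0.2 kcal/mol, from -12.1 kcal/mol to -11.9 kcal/mol.

For 127 pairs from 106 reactions of the class, one reaction energy shifts by 0.3 kcal/mol and a pair's difference by 0.4 kcal/mol (median sizes); in eight pairs out of ten the difference changes by 0.7 kcal/mol at most; of 108 pairs with a lower member in electronic energy, that member is still the lower in free energy in 98, the other one in none, and the call is too close in 10; this pair is part of that count.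

Given a further pair from this class, estimate the difference in free energy by the one in electronic energy; eight times out of ten the two lie within 0.7 kcal/mol; the lower member stays the lower in 98 of 108 pairs that can be ranked; single reaction energies are shifted no more than differences in this class: 0.3 kcal/mol against 0.4 kcal/mol in the median; whether the harmonic treatment is right in itself, these counts do not say.

Carried over unchanged, this pair's difference would be off by 0.2 kcal/mol, within the 0.7 kcal/mol allowed; and the 1,3-dioxolan-2-yl member keeps the lower reaction energy from electronic energy to free energy.

How often such an estimate holds was counted on some computed cases of the class; for further cases it may hold less often.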